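A trifluoromethyl group on one diene carbon and an ester group on one alkene carbon are what the drawing shows at the reacting atoms: `FC(F)(F)[C:2]([CH:1]=[CH2:5])=[CH2:8].N#CCOC(=O)[CH:3]=[CH2:4]>>N#CCOC(=O)[C@@H:3]1[CH2:5][CH:1]=[C:2](C(F)(F)F)[CH2:8][CH2:4]1`. As drawn, from left to right, this step is a Diels-Alder reaction.

The left-hand molecule is a butadiene, four carbons in a row, C8, C2, C1 and C5, with the double bonds C2-C8 and C5-C1 and the single bond C1-C2 between them. C8 and C5 are its two methylene ends. C1 carries one hydrogen. C2 carries the trifluoromethyl group, which puts that group on an inner carbon of the diene, right next to the C8 end. The right-hand molecule is an acrylate ester with the double bond C3-C4. C4 is a methylene end, and C3 carries one hydrogen and the carbonyl carbon of the ester. The ester oxygen carries a methylene group, and that methylene carries a cyano group.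

Each partner has two different ends. As drawn, the C5 end of the diene joins C3, the carbon with the ester, and the C8 end joins C4. Two new bonds form, C5-C3 and C8-C4. C5-C1, C2-C8 and C3-C4 each drop to a single bond, and C1-C2 rises to a double bond. In the calculated transition state the reacting atoms form a ring of six atoms, endo, with the diene s-cis.

The product holds a new six-membered carbon ring. In it C2 bears the trifluoromethyl group, and C3 bears the ester group and one hydrogen, drawn with a defined configuration.

The geometries come from B3LYP-D3(BJ)/def2-SVP; the barriers, electronic energies in the gas phase, count from the separated molecules. From M06-2X/def2-TZVP to ωB97M-V/def2-TZVP this step's barrier goes from 12.6 kcal/mol to 13.3 kcal/mol: by +0.7 kcal/mol. Among the 3,831 steps of its class computed alike the median move is +0.7 kcal/mol; between -0.2 kcal/mol and +1.2 kcal/mol lie eight of ten: this step lies inside that span. What to allow for on a next step of this class computed alike: 0.9 kcal/mol around the barrier at M06-2X/def2-TZVP with the class's median added, as in eight of ten or more of these steps. On this step itself 12.6 kcal/mol with the median added gives 13.3 kcal/mol, 0.0 kcal/mol from the 13.3 kcal/mol at ωB97M-V/def2-TZVP: within that allowance.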